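`C[N:1]=[N+:2]=[N-:9].C[C:5](C)=[CH:4]C1CCC1`

We change one group and leave everything else alone: the methyl on N1 of the azide gives way to a cyanomethyl. Let us write the methyl reaction on the board, `C[N:1]=[N+:2]=[N-:9].C[C:5](C)=[CH:4]C1CCC1>>C[N:1]1[N:2]=[N:9][C:5](C)(C)[C@H:4]1C1CCC1`, and next to it the other azide, `N#CC[N:1]=[N+:2]=[N-:9]`, which meets the same partner, `C[C:5](C)=[CH:4]C1CCC1`. In that partner, C4 carries the cyclobutyl ring and C5 carries two methyl groups. Two bonds form, N1-C4 and N9-C5, and C4-C5 and N1-N2 each drop to a single bond. The product holds a five-membered ring made of N1, N2, N9, C5 and C4.

Now, where does our change sit? The varied group stands directly on N1, an atom that gains a bond. The cyano group itself stands one carbon away from that nitrogen. So we have some open questions on the board. How high is the barrier in each member? What happens at N1-C4, on the nitrogen that carries the change, and what happens at N9-C5, at the other end of the azide? Where does each reaction end?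

Let us take the barrier to begin with, and energies are given in electronic energy at ωB97M-V/def2-TZVP//B3LYP-D3(BJ)/def2-SVP in the gas phase and a barrier is counted from the separated molecules, unless something else is named. From the cyanomethyl member to the methyl member the barrier in electronic energy above the separated molecules at ωB97M-V/def2-TZVP//B3LYP-D3(BJ)/def2-SVP in the gas phase goes up by 3.5 kcal/mol, from 17.2 kcal/mol to 20.7 kcal/mol.

Now we look inside the two transition states, and by bond order is meant the Wiberg bond order in the IAO basis, by charge the IAO charge, at B3LYP-D3(BJ)/def2-SVP. We take N1-C4 and then N9-C5, and we ask how far each has come. The transition state is early in both members, and the two members are about the same in the share of its change in bond order that N1-C4 has made, the share of its change in bond order that N9-C5 has made, the charge on C4 and the charge on C5, all at the transition state.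

That leaves the azide nitrogens for us to compare. At N1, the calculation has N1 with a charge of -0.22 e at the transition state of the methyl member, beside N1 with a charge of -0.24 e at the transition state of the cyanomethyl member. Moving to the opposite terminus of the azide, the charge on N9 at the transition state of the methyl member, -0.20 e, is more negative than that at the transition state of the cyanomethyl member, -0.16 e.

Where does the step end for the two members? The reaction energy in electronic energy between the separate, relaxed molecules of the two sides at ωB97M-V/def2-TZVP//B3LYP-D3(BJ)/def2-SVP in the gas phase for the methyl member, -34.7 kcal/mol, is higher than that for the cyanomethyl member, -36.4 kcal/mol.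

And what do we see for the same pair at the level used for the geometries? The barrier in electronic energy above the separated molecules at B3LYP-D3(BJ)/def2-SVP in the gas phase for the cyanomethyl member, 10.6 kcal/mol, is lower than that for the methyl member, 14.3 kcal/mol.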